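`C[C:6]#[N+:4][S-:3].C[C:8](C)=[CH:5]C=O>>C[C:6]1=[N:4][S:3][C:8](C)(C)[C@H:5]1C=O`

`C[C:6]#[N+:4][S-:3].C[C:8](C)=[CH:5]c1ncco1>>C[C:6]1=[N:4][S:3][C:8](C)(C)[C@@H:5]1c1ncco1`

As drawn, from left to right, either reaction is a 1,3-dipolar cycloaddition of a nitrile sulfide to an alkene.

In both the formyl member and the oxazol-2-yl member, the nitrile sulfide is the same: a methyl group on C6, a triple bond C6-N4 and a single bond N4-S3, with the positive formal charge on N4 and the negative one on S3. The alkene in both carries two methyl groups on C8, and C8 is double-bonded to C5, which bears one hydrogen. Two bonds form in each reaction: C6-C5 and S3-C8. The drawing shows no bond that breaks. C6-N4 drops to a double bond and C5-C8 drops to a single bond. The one group that is changed is the substituent on C5: a formyl group in the formyl member, an oxazol-2-yl group in the oxazol-2-yl member. This group stands directly on a reacting atom, as C5 is one end of the new bond C6-C5. The oxazol-2-yl group is a five-membered ring with one nitrogen and one oxygen, attached through the carbon between them. Each product contains a new five-membered ring and carries no formal charges. That ring runs through S3, N4, C6, C5 and C8, with a methyl group on C6, two methyl groups on C8, and hydrogen and the changed group on C5.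

Both levels are asked on one set of geometries, optimised at B3LYP-D3(BJ)/def2-SVP; electronic energy and the gas phase hold for every barrier here; the zero of both barriers is the separated molecules; which barrier is the lower is said only for gaps over 1.0 kcal/mol.

The formyl member comes to a barrier of 2.8 kcal/mol at B3LYP-D3(BJ)/def2-SVP, the oxazol-2-yl member to one of 6.2 kcal/mol, a gap of 3.4 kcal/mol with the formyl member as the lower.

At B3LYP-D3(BJ)/def2-TZVP, the formyl member has a barrier of 4.8 kcal/mol and the oxazol-2-yl member one of 9.3 kcal/mol; the gap is 4.5 kcal/mol, and the lower barrier is the formyl member's.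

The formyl member's barrier moves by +2.0 kcal/mol from B3LYP-D3(BJ)/def2-SVP to B3LYP-D3(BJ)/def2-TZVP, the oxazol-2-yl member's by +3.1 kcal/mol; the gap between the two, counted as the oxazol-2-yl member's barrier less the formyl member's, changes from +3.4 kcal/mol to +4.5 kcal/mol, by 1.1 kcal/mol.

Taking the counted pairs of the class together, 522 pairs of 364 reactions, a gap moves by 0.4 kcal/mol in the median where a barrier moves by 2.7 kcal/mol (sizes alone), and by 0.8 kcal/mol or less in eight pairs of ten; where the gap is called at B3LYP-D3(BJ)/def2-SVP, in 284 pairs, the order holds at B3LYP-D3(BJ)/def2-TZVP in 254, turns in none and is too close to call in 30; the count holds this pair too.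

When a further pair of the class is taken up, what the gap is at B3LYP-D3(BJ)/def2-SVP serves as the estimate at B3LYP-D3(BJ)/def2-TZVP, and 0.8 kcal/mol is what eight of ten keep within; against a gap's 0.4 kcal/mol, a barrier's own median move is 2.7 kcal/mol: twice as much or more; what is counted is how the change of level carries through a pair, not the error of either level.

Here the gap moves by 1.1 kcal/mol and so lies beyond the 0.8 kcal/mol that eight of ten keep; the pair's order holds: the formyl member has the lower barrier at B3LYP-D3(BJ)/def2-SVP and at B3LYP-D3(BJ)/def2-TZVP.

How often such an estimate holds was counted on some computed cases of the class; for further cases it may hold less often.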